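Which bonds have to be made and broken when you read `C[C:2]1=[CH:4][C@@H:3](OC(F)(F)F)[O:7]1>>C[C:2](/[CH:4]=[CH:3]/OC(F)(F)F)=[O:7]` from left to right? As drawn, from left to right, this step is a four-electron ring opening of a 2H-oxete. One bond breaks, O7-C3, and no new bond forms between atoms that were apart. What changes beyond that? O7-C2 rises to a double bond, C4-C3 rises to a double bond, and C2-C4 drops to a single bond. So what is the reactant? It is a four-membered ring of O7, C2, C4 and C3, with its one double bond between C2 and C4. What sits at the reacting atoms? C2 carries a methyl group, C4 carries one hydrogen, and C3 carries one hydrogen and a trifluoromethoxy group. C3 is a stereocentre as drawn, bonded to two oxygens: O7 and the oxygen of that group. And the product? It is an open chain, a methyl ketone with C2 as its carbonyl carbon and O7 as its carbonyl oxygen. Its alkene carbons are C4 and C3, drawn with the acetyl group on C4 trans to the trifluoromethoxy group on C3. The structures are the gas-phase ones throughout, and a solvent model is laid on them in single-point calculations; barriers are told in electronic energy, at B3LYP-D3(BJ)/def2-SVP; as its zero a barrier has the reactant at its lowest located minimum. For this step the calculation gives a barrier of 17.9 kcal/mol in the gas phase and of 17.7 kcal/mol in a conductor-like polarizable continuum model of toluene; the shift with the change of medium is -0.2 kcal/mol. Across the 318 steps counted in this class, the same change of medium shifts the barrier by -0.9 kcal/mol in the median, and by -1.3 kcal/mol to -0.4 kcal/mol in eight of ten; this step belongs to those counted and lies above that span. As for a further step of this class, the barrier in the gas phase less 0.9 kcal/mol serves as the estimate of the one in the conductor-like model of toluene, plus or minus 0.5 kcal/mol, the span's greatest distance from the median; the margin is as wide as the shift scatters in the class and says nothing of a model's accuracy; with 0.5 kcal/mol of margin on 0.9 kcal/mol, eight cases of ten share the sign of the shift, while its size runs from -1.3 kcal/mol to -0.4 kcal/mol. Carried out on this step, the rule gives 17.9 kcal/mol less 0.9 kcal/mol, that is 17.0 kcal/mol; in the conductor-like model of toluene the calculation finds 17.7 kcal/mol, so that 0.7 kcal/mol lies between the two, outside the margin; with nothing taken off the gap would be 0.2 kcal/mol: on this step the rule does worse than leaving the barrier as it is.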